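`CC[C:8](C)(C)[C:7](=O)[N-:2][Br:9]`

The carbonyl carbon C7 has two neighbours that matter here. On one side is C8, a fully substituted carbon bearing an ethyl group and two methyl groups. On the other is N2, which carries the negative formal charge and the bromine Br9. The step as drawn is `CC[C:8](C)(C)[C:7](=O)[N-:2][Br:9]>>CC[C:8](C)(C)[N:2]=[C:7]=O.[Br-:9]`.

The step drawn here, read from left to right, is a Hofmann rearrangement of an N-haloamide anion to an isocyanate and a halide ion.

Reading the two sides against each other, C8-N2 forms, C8-C7 breaks and N2-Br9 breaks. C8 keeps its ethyl group and two methyl groups, C7 stays on N2 and keeps its oxygen, and the bromine leaves as `[Br-:9]`. Does N2-Br9 break on its own, with C8 moving in a separate step, or do all of these bonds change in the same step? Which one moves first?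

The path runs in one stage. The reactant has C8-C7 measuring 1.57 Å at the reactant end of the path and N2-Br9 measuring 1.97 Å. The single saddle point, with a single imaginary frequency of 424i cm-1, has 2.24 Å for C8-N2 and 1.81 Å for C8-C7 and 2.53 Å for N2-Br9 at the transition state. The product has C8-N2 measuring 1.46 Å at the product end of the path.

Lengths alone give no common scale for bonds of different kinds, so bond orders come next. The bond orders are of Wiberg's kind, in the IAO basis and the charges are IAO charges, at B3LYP-D3(BJ)/ma-def2-SVP (with p functions on hydrogen). N2-Br9 has covered 62% of the way to its product bond order at the transition state. On the carbon side, C8-C7 has covered 43% of the way to its product bond order, and C8-N2 has covered 20% of the way to its product bond order. Along the path N2-Br9 changes before C8-N2, and along the path C8-N2 lags behind C8-C7. The three forming and breaking bonds have made 42% of their change in bond order on average at the transition state, and the transition state is central. The product draws C7-N2 as a double bond, and the saddle point already has a bond order of 1.80 for C7-N2 at the transition state.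

Where does the negative charge sit along the way? The reactant has N2 with a charge of -0.57 e at the reactant end of the path and Br9 with a charge of -0.12 e. The saddle point has N2 with a charge of -0.38 e at the transition state and Br9 with a charge of -0.68 e.

That leaves the height of the climb and the place where the step ends. Unless the sentence names something else, read every energy as free energy (harmonic, 1 M) at PBE0-D3(BJ)/def2-TZVP on geometries from B3LYP-D3(BJ)/ma-def2-SVP (with p functions on hydrogen) in a conductor-like polarizable continuum model of water and every barrier as measured from the minimum at the reactant end of the path; the geometries were optimised in that medium too. The calculation gives a 13.6 kcal/mol barrier in free energy (harmonic, 1 M) above the minimum at the reactant end of the path at PBE0-D3(BJ)/def2-TZVP//B3LYP-D3(BJ)/ma-def2-SVP (with p functions on hydrogen) in a conductor-like polarizable continuum model of water. The step as computed ends with a reaction energy that comes to -48.3 kcal/mol in free energy (harmonic, 1 M) between the minima at the two ends of the path at PBE0-D3(BJ)/def2-TZVP//B3LYP-D3(BJ)/ma-def2-SVP (with p functions on hydrogen) in a conductor-like polarizable continuum model of water.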